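Groups on the reacting atoms come first, straight off the drawing: `C/[N+:5]([CH2-:3])=[CH:8]/C#N.C1CC1[C:7]#[CH:9]>>C[N:5]1[CH2:3][C:7](C2CC2)=[CH:9][C@@H:8]1C#N`. The step drawn here, read from left to right, is a 1,3-dipolar cycloaddition of an azomethine ylide to an alkyne. The ylide `[CH2-:3]/[N+:5](C)=[CH:8]\C#N` has N5 in the middle, carrying a methyl group and the formal plus charge. One end is C3, a methylene carbon with the formal minus charge. The other end is C8, double-bonded to N5, with one hydrogen and a cyano group. The alkyne `[CH:9]#[C:7]C1CC1` has two different ends: C7 carries a cyclopropyl group, and C9 is the terminal carbon with its hydrogen. Two bonds form: C8-C9 joins the cyano-bearing end of the ylide to the terminal alkyne carbon, and C3-C7 joins the methylene end to the cyclopropyl-bearing carbon. What is new in the product `C[N:5]1[CH2:3][C:7](C2CC2)=[CH:9][C@@H:8]1C#N` is a five-membered ring holding a neutral nitrogen, N5. Its one double bond is C9-C7, drawn triple in the alkyne. C7 now bears the cyclopropyl group on that double bond, and C8 is a stereocentre with its hydrogen and cyano group. On geometries from B3LYP-D3(BJ)/def2-SVP throughout: electronic energies in the gas phase, with barriers from the separated molecules. -7.6 kcal/mol: by so much this step's barrier moves from B3LYP/def2-SVP, 10.3 kcal/mol, to B3LYP-D3(BJ)/def2-SVP, 2.7 kcal/mol. In its class the 209 steps computed alike have a median move of -8.3 kcal/mol; eight of ten moves range from -10.0 kcal/mol to -6.9 kcal/mol: this step lies inside that span. What carries over to a next step computed alike is the barrier at B3LYP/def2-SVP plus the class's median, with an allowance of 1.7 kcal/mol, as an estimate of the barrier at B3LYP-D3(BJ)/def2-SVP: eight of ten or more of the counted steps lay inside. Left as they are, this step's two barriers are 7.6 kcal/mol apart; the class's median added gives a sum of 2.0 kcal/mol, 0.7 kcal/mol away: within the allowance. This step is one of the 209 steps counted.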